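`C[C:9](/[CH:6]=[N:5]/c1ccc([N+](=O)[O-])cc1)=[N+:3]=[N-:4]`

What barrier does the step below have at each of two levels of theory, where does the difference between them stand among steps of its class, and what allowance does a next step of that class need? A methyl group sits on C9 and a para-nitrophenyl group on N5, and C6, which stands between them, bears one hydrogen: `C[C:9](/[CH:6]=[N:5]/c1ccc([N+](=O)[O-])cc1)=[N+:3]=[N-:4]>>C[c:9]1[cH:6][n:5](-c2ccc([N+](=O)[O-])cc2)[n:4][n:3]1`. The step drawn here, read from left to right, is a ring closure of an alpha-diazoimine to a 1,2,3-triazole.

In the reactant, C9 carries three groups: the methyl group, the imine carbon C6, and the diazo group, whose chain runs from C9 through N3 to the terminal N4. As drawn, N3 bears the formal positive charge and N4 the formal negative charge. C6 is joined to N5 by the imine double bond, and N5 holds the aryl ring by a single bond. The nitro group stands para to N5 on that ring and takes no part in the bonds that change. The chain from N4 to N5 runs through N3, C9 and C6, so its two ends are the atoms that must join. N5-N4 forms as the one new bond, and it closes a five-membered ring of C9, C6, N5, N4 and N3. In a Kekulé drawing of the product, N5-C6 and C9-N3 each drop to a single bond and C6-C9 rises to a double bond. N3-N4, drawn double in the diazo group, is now a ring bond, and the formal charges on N3 and N4 are gone. N5 now has two ring neighbours, N4 and C6, beside its aryl group, while C6 keeps its hydrogen and C9 its methyl group.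

Counted from the minimum at the reactant end of the path: electronic energies, gas phase, geometries from B3LYP-D3(BJ)/def2-SVP throughout. 6.9 kcal/mol at B3LYP-D3(BJ)/def2-SVP, 9.3 kcal/mol at ωB97M-V/def2-TZVP: this step's barrier moves by +2.4 kcal/mol between the two. For that change the class's median is +2.3 kcal/mol over 31 steps computed alike; eight of ten lie between +2.1 kcal/mol and +2.3 kcal/mol; this step lies over the upper end of that span. A next step of this class computed alike: its barrier at B3LYP-D3(BJ)/def2-SVP plus the class's median, give or take 0.2 kcal/mol, is what to expect at ωB97M-V/def2-TZVP: it held in eight of ten or more of these steps. For this step the sum is 9.2 kcal/mol and the barrier at ωB97M-V/def2-TZVP 9.3 kcal/mol: 0.1 kcal/mol apart, within the allowance; that allowance is the span's longer side: a step can lie beyond the nearer end of the span and within the allowance; without the median added the miss is 2.4 kcal/mol; this step is itself among the 31 steps counted.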